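`CS(=O)(=O)[N:6]=[N+:7]=[N-:9].COC(=O)OC[C:4]#[CH:8]`

Let us begin with what stands on the board. A methanesulfonyl group sits on N6, at one end of the chain N6, N7, N9. On the alkyne, C4 carries a methylene group that leads to a methyl carbonate, while C8 carries only its hydrogen. Here is the step we want to think through: `CS(=O)(=O)[N:6]=[N+:7]=[N-:9].COC(=O)OC[C:4]#[CH:8]>>COC(=O)OC[c:4]1[n:6](S(C)(=O)=O)[n:7][n:9][cH:8]1`. The new bonds are N6-C4 and N9-C8, and the product on the right is drawn with a five-membered ring.

The step drawn here, read from left to right, is a 1,3-dipolar cycloaddition of an azide to an alkyne.

What should we make of this before any calculation? The forecaster reasoned that the sulfonyl group would pull electrons from the azide and lower its frontier orbitals. It reasoned that this azide should react more eagerly with a simple alkyne than an alkyl azide would. The forecaster judged the alkyne to be essentially unactivated. The forecaster thought that placing the substituted carbon C4 next to N6 would exact a small price. The forecaster expected a barrier somewhat below that of an alkyl azide with a terminal alkyne. For the energy of the whole step, the forecaster reasoned that trading the weak azide pi system and one alkyne pi bond for two carbon-nitrogen sigma bonds and a new ring should pay handsomely. It thought the sulfonyl group would take back a little of the new ring's stabilization.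

Now we agree on our terms. What follows is electronic energy at ωB97M-V/def2-TZVP on geometries from B3LYP-D3(BJ)/def2-SVP in the gas phase, with each barrier counted from the separated molecules, wherever nothing else is named.

The calculation assigns the saddle point a 16.3 kcal/mol barrier at ωB97M-V/def2-TZVP//B3LYP-D3(BJ)/def2-SVP in the gas phase, in electronic energy, above the separated molecules. On the height of the climb, the blind forecast of 23.0 kcal/mol for the barrier in electronic energy above the separated molecules at ωB97M-V/def2-TZVP//B3LYP-D3(BJ)/def2-SVP in the gas phase proved 6.7 kcal/mol too high.

Let us walk through the kinds of energy, one at a time. Zero-point energy comes next, and with it we have a 17.5 kcal/mol barrier at ωB97M-V/def2-TZVP//B3LYP-D3(BJ)/def2-SVP in the gas phase, in electronic energy with zero-point energy, above the separated molecules. Enthalpy brings a 16.9 kcal/mol barrier at ωB97M-V/def2-TZVP//B3LYP-D3(BJ)/def2-SVP in the gas phase, in enthalpy, above the separated molecules.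

The free energy of activation is the difference in Gibbs energy between the saddle point and the starting state, the quantity that enters the rate in transition state theory. The harmonic treatment gives us a 31.4 kcal/mol barrier at ωB97M-V/def2-TZVP//B3LYP-D3(BJ)/def2-SVP in the gas phase, in free energy (harmonic, 1 atm), above the separated molecules. Treating the low modes after Grimme, we write down a 31.8 kcal/mol barrier at ωB97M-V/def2-TZVP//B3LYP-D3(BJ)/def2-SVP in the gas phase, in free energy (low modes after Grimme, 1 atm), above the separated molecules. The change of standard state then brings us to a 29.9 kcal/mol barrier at ωB97M-V/def2-TZVP//B3LYP-D3(BJ)/def2-SVP in the gas phase, in free energy (low modes after Grimme, 1 M), above the separated molecules.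

From where are we counting? Up to now, every count has started from the separated molecules. The reactant end of the path holds a minimum of its own, the complex of the two partners. From that zero, the calculation has a 23.3 kcal/mol barrier at ωB97M-V/def2-TZVP//B3LYP-D3(BJ)/def2-SVP in the gas phase, in electronic energy, above the complex of the two partners. In free energy, the same zero gives a 24.9 kcal/mol barrier at ωB97M-V/def2-TZVP//B3LYP-D3(BJ)/def2-SVP in the gas phase, in free energy (low modes after Grimme, 1 atm), above the complex of the two partners. Counted from the complex of the two partners the barrier in electronic energy at B3LYP-D3(BJ)/def2-SVP in the gas phase is 10.9 kcal/mol higher than counted from the separated molecules. The depth of the complex is no sharp number here: in a double-zeta basis close partners borrow each other's basis functions, and that lowers both the complex and the transition state by a few kcal/mol against the separated molecules.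

Where does the step lead? The path ends with a reaction energy of -61.7 kcal/mol at ωB97M-V/def2-TZVP//B3LYP-D3(BJ)/def2-SVP in the gas phase, in electronic energy, between the minima at the two ends of the path. The two sides show a reaction energy of -68.7 kcal/mol at ωB97M-V/def2-TZVP//B3LYP-D3(BJ)/def2-SVP in the gas phase, in electronic energy, between the separate, relaxed molecules of the two sides. The blind forecast of -56.0 kcal/mol for the reaction energy in electronic energy between the separate, relaxed molecules of the two sides at ωB97M-V/def2-TZVP//B3LYP-D3(BJ)/def2-SVP in the gas phase proved 12.7 kcal/mol too high.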